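Which bonds have to be made and broken in `C[c:4]1[n:9][n:1][cH:11][n:5][n:7]1.C1CC([CH:8]=[CH2:10])C1>>C[C@@:4]12[N:9]=[N:1][C@@H:11]([N:5]=[N:7]1)[CH2:10][C@H:8]2C1CCC1`? I read the labels one by one. C4-C8 forms. C11-C10 forms. C4 carries the methyl group and C11 carries a hydrogen, and the two are opposite atoms of the six-membered ring of `C[c:4]1[n:9][n:1][cH:11][n:5][n:7]1`. C8 bears the cyclobutyl ring and C10 is the methylene end of `[CH2:10]=[CH:8]C1CCC1`. C8-C10 drops to a single bond. In the ring, C4-N7, C4-N9, N5-C11 and N1-C11 each drop to a single bond. N7-N5 rises to a double bond, and N9-N1 rises to a double bond. I check the right-hand side: `C[C@:4]12[N:9]=[N:1][C@H:11]([CH2:10][C@H:8]1C1CCC1)[N:5]=[N:7]2` holds every atom of both molecules, with C8 and C10 as a two-atom bridge between C4 and C11.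

The step drawn here, read from left to right, is a Diels-Alder reaction of an azine with an alkene.

I settle the geometry now. The saddle point and the minima on both sides were optimised at B3LYP-D3(BJ)/def2-SVP. Every other level I look at is a single point on those geometries. That leaves me three questions. How high is the barrier at the level of the geometries? What does the reaction energy come to there? How far do those numbers differ from level to level?

I need a convention before any energy. Unless something else is named, an energy here is an electronic energy at B3LYP-D3(BJ)/def2-SVP in the gas phase, and a barrier is counted from the separated molecules.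

For the climb from the two molecules, the calculation finds a barrier of 8.6 kcal/mol in electronic energy above the separated molecules at B3LYP-D3(BJ)/def2-SVP in the gas phase. The whole step, read from left to right, has a reaction energy in electronic energy between the separate, relaxed molecules of the two sides at B3LYP-D3(BJ)/def2-SVP in the gas phase that comes to -23.2 kcal/mol. I commit to these two numbers as my reference. Every other level gets held against them.

Basis set first. I keep the functional and swap the basis set. For the climb I now get a barrier of 7.7 kcal/mol in electronic energy above the separated molecules at B3LYP-D3(BJ)/6-31G(d)//B3LYP-D3(BJ)/def2-SVP in the gas phase. The whole step has a reaction energy in electronic energy between the separate, relaxed molecules of the two sides at B3LYP-D3(BJ)/6-31G(d)//B3LYP-D3(BJ)/def2-SVP in the gas phase that comes to -24.6 kcal/mol. Set against B3LYP-D3(BJ)/def2-SVP, B3LYP-D3(BJ)/6-31G(d)//B3LYP-D3(BJ)/def2-SVP moves the barrier, counted from the separated molecules, by 1.0 kcal/mol, which counts as about the same, both in electronic energy in the gas phase.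

Now the functional. The three remaining levels share one basis set, and I take them one name at a time. The first of them gives a barrier of 12.4 kcal/mol in electronic energy above the separated molecules at M06-2X/def2-TZVP//B3LYP-D3(BJ)/def2-SVP in the gas phase. For the whole step it gives a reaction energy in electronic energy between the separate, relaxed molecules of the two sides at M06-2X/def2-TZVP//B3LYP-D3(BJ)/def2-SVP in the gas phase that comes to -24.2 kcal/mol. Set against B3LYP-D3(BJ)/def2-SVP, M06-2X/def2-TZVP//B3LYP-D3(BJ)/def2-SVP raises the barrier, counted from the separated molecules, by 3.7 kcal/mol, both in electronic energy in the gas phase.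

Two levels remain, and their names start alike. I take the first of the pair. Its climb is a barrier of 13.1 kcal/mol in electronic energy above the separated molecules at ωB97M-V/def2-TZVP//B3LYP-D3(BJ)/def2-SVP in the gas phase. Its whole step has a reaction energy in electronic energy between the separate, relaxed molecules of the two sides at ωB97M-V/def2-TZVP//B3LYP-D3(BJ)/def2-SVP in the gas phase that comes to -26.5 kcal/mol. Set against B3LYP-D3(BJ)/def2-SVP, ωB97M-V/def2-TZVP//B3LYP-D3(BJ)/def2-SVP raises the barrier, counted from the separated molecules, by 4.5 kcal/mol, both in electronic energy in the gas phase.

One level is left, and I treat it the same way. Its climb is a barrier of 14.8 kcal/mol in electronic energy above the separated molecules at ωB97X-D/def2-TZVP//B3LYP-D3(BJ)/def2-SVP in the gas phase. Its whole step has a reaction energy in electronic energy between the separate, relaxed molecules of the two sides at ωB97X-D/def2-TZVP//B3LYP-D3(BJ)/def2-SVP in the gas phase that comes to -24.3 kcal/mol. Set against B3LYP-D3(BJ)/def2-SVP, ωB97X-D/def2-TZVP//B3LYP-D3(BJ)/def2-SVP raises the barrier, counted from the separated molecules, by 6.2 kcal/mol, both in electronic energy in the gas phase.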